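`N#Cc1cccc([N:6]=[N+:7]=[N-:9])c1.CC(=O)[C:5]#[CH:4]`

Five atoms make up the ring in which the bonds change: N6, N7 and N9 of the azide chain, and C4 and C5 of the alkyne. The reaction as drawn is `N#Cc1cccc([N:6]=[N+:7]=[N-:9])c1.CC(=O)[C:5]#[CH:4]>>CC(=O)[c:5]1[n:9][n:7][n:6](-c2cccc(C#N)c2)[cH:4]1`. The step drawn here, read from left to right, is a 1,3-dipolar cycloaddition of an azide to an alkyne.

The azide `N#Cc1cccc([N:6]=[N+:7]=[N-:9])c1` carries its chain on a benzene ring. N6 is the nitrogen joined to that ring, N7 is the central nitrogen with the formal positive charge, and N9 is the terminal nitrogen with the formal negative charge. A cyano group stands meta to the chain on the same ring. In this chain, N6-N7 and N7-N9 are drawn as double bonds. The alkyne `[CH:4]#[C:5]C(C)=O` has C4-C5 drawn as a triple bond; C4 bears a hydrogen and C5 bears the acetyl group.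

Two bonds form, N6-C4 and N9-C5. The product `CC(=O)[c:5]1[cH:4][n:6](-c2cccc(C#N)c2)[n:7][n:9]1` is a triazole with five ring atoms. In it, N7 still stands between N6 and N9, and C4 is still bonded to C5, so the new ring closes through N6-C4 and N9-C5. The cyanophenyl ring stays on N6, the acetyl group stays on C5, and the hydrogen stays on C4.

The path needs a scale: what follows is electronic energy at B3LYP-D3(BJ)/def2-SVP in the gas phase, with each barrier counted from the complex of the two partners, wherever nothing else is named. The bond orders are of Wiberg's kind, in the IAO basis. The atoms to follow are N6 with C4 on one side and N9 with C5 on the other. 24% of the way along the stretch of the path in which the bonds change, the electronic energy at B3LYP-D3(BJ)/def2-SVP in the gas phase lies 16.3 kcal/mol above the complex of the two partners; N6-C4 measures 2.21 Å (bond order 0.22), N9-C5 measures 2.34 Å (0.18).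

Where on the path does the transition state lie? The transition state is reached at 32% of the stretch of the path in which the bonds change. The calculation gives a barrier of 17.1 kcal/mol above the complex of the two partners, in electronic energy at B3LYP-D3(BJ)/def2-SVP in the gas phase. Beside it stands a barrier of 21.3 kcal/mol above the complex of the two partners, in electronic energy at ωB97M-V/def2-TZVP//B3LYP-D3(BJ)/def2-SVP in the gas phase.

How far have the two forming bonds come at the transition state? Early or late is judged here by the bond orders: on average the two forming bonds have come 22% of their way at the transition state (early under 40%, late over 60%), which makes it early; the place on the way, in per cent of the stretch, is a second measure. Which of N6-C4 and N9-C5 has come further there? At the transition state, N6-C4 and N9-C5 are about equally far along. Do these two bonds change together along the path, or one after the other? Along the path N6-C4 and N9-C5 change together. N6-C4 is half changed at 56% of the stretch of the path in which the bonds change, and N9-C5 is half changed at 58% of that stretch. The path has a single stage.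

The bonds to read next are again N6-C4 and N9-C5. 73% of the way along the stretch of the path in which the bonds change, the electronic energy at B3LYP-D3(BJ)/def2-SVP in the gas phase lies 13.1 kcal/mol below the complex of the two partners; N6-C4 measures 1.69 Å (bond order 0.88), N9-C5 measures 1.72 Å (0.89). From the point at 73% of that stretch the energy has 58.4 kcal/mol yet to fall to the minimum at the product end of the path. In the calculation, the step as drawn has a reaction energy that comes to -71.5 kcal/mol between the minima at the two ends of the path, in electronic energy at B3LYP-D3(BJ)/def2-SVP in the gas phase.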